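`COc1ccc([N+:1]([BH3-:7])=[CH2:4])cc1`

Student: When the group on N1 of this boron compound is changed, what happens to the barrier and to the transition state?

Tutor: Let us begin with the drawings. The 4-methoxyphenyl member runs as `COc1ccc([N+:1]([BH3-:7])=[CH2:4])cc1>>COc1ccc([N:1]([BH2:7])[CH3:4])cc1`. The difluoromethyl member starts from `[BH3-:7][N+:1](=[CH2:4])C(F)F` and ends as `[BH2:7][N:1]([CH3:4])C(F)F`. Read the reacting atoms in either one. In the reactant, B7 holds three hydrogens and a formal negative charge, while N1 holds a formal positive charge and a double bond to C4. H7 moves from boron to carbon: B7-H7 breaks and H7-C4 forms. In the product, the formal charges are gone and C4-N1 drops to a single bond.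

Now look at what was changed. The varied group sits on N1, and N1 is bonded to both B7 and C4, the two atoms that exchange H7. In one member, N1 carries an aromatic ring with a methoxy group on it; in the other, a carbon bearing two fluorines and a hydrogen. That leaves several open questions. How high is each barrier? What happens at each transition state, bond by bond? Where does each step end?

Take the barrier to begin with. Unless something else is named, an energy here is an electronic energy at ωB97M-V/def2-TZVP on geometries from B3LYP-D3(BJ)/def2-SVP in the gas phase and a barrier is counted from the reactant at its lowest located minimum. Across the pair, from the 4-methoxyphenyl member to the difluoromethyl member the barrier in electronic energy above the reactant at its lowest located minimum at ωB97M-V/def2-TZVP//B3LYP-D3(BJ)/def2-SVP in the gas phase goes down by 4.4 kcal/mol, from 27.5 kcal/mol to 23.1 kcal/mol.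

Next, the transition states. By bond order is meant the Wiberg bond order in the IAO basis, by charge the IAO charge, at B3LYP-D3(BJ)/def2-SVP. For their position on the path, the transition state is early in both members.

How far has the breaking bond, B7-H7, come in each member? The share of its change in bond order that B7-H7 has made at the transition state of the difluoromethyl member, 11%, is smaller than that at the transition state of the 4-methoxyphenyl member, 18%.

And what about the forming bond, H7-C4, and the charges on B7 and H7? The two members are about the same in the share of its change in bond order that H7-C4 has made, the charge on B7 and the charge on H7, all at the transition state.

C4 is the atom that receives H7, and it is also bonded to N1. What charge does it carry in each member? The charge on C4 at the transition state of the difluoromethyl member, 0.03 e, is more positive than that at the transition state of the 4-methoxyphenyl member, 0.00 e.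

Where does each step end? The reaction energy in electronic energy between the reactant and the product, each at its lowest located minimum at ωB97M-V/def2-TZVP//B3LYP-D3(BJ)/def2-SVP in the gas phase for the 4-methoxyphenyl member, -31.0 kcal/mol, is higher than that for the difluoromethyl member, -39.6 kcal/mol.

Finally, here is the pair of barriers once more, from the method used for the geometries: the barrier in electronic energy above the reactant at its lowest located minimum at B3LYP-D3(BJ)/def2-SVP in the gas phase for the difluoromethyl member, 24.3 kcal/mol, is lower than that for the 4-methoxyphenyl member, 28.0 kcal/mol.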